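`[H]/N=C(/N)[N+:1](O)([O-:9])[CH3:5]`

C5-O9 forms and C5-N1 breaks in the step `[H]/N=C(/N)[N+:1](O)([O-:9])[CH3:5]>>[H]/N=C(/N)[N:1](O)[O:9][CH3:5]`. A carbon-oxygen bond forms and a carbon-nitrogen bond breaks: this step and the other members of its class, steps that start from one molecule, taken from a public data set and computed anew, share this pattern of bonds. In the steps of one class the same bonds change and the same ones share an atom; the members have at most 10 non-hydrogen atoms.

The reactant carries no net charge, yet its drawing holds two formal charges, a positive one on N1 and a negative one on O9. N1 bears four substituents: the methyl carbon C5, the oxygen O9, a hydroxyl group and the central carbon of an amidine unit. That central carbon carries an amino group and is double-bonded to an imine nitrogen with one hydrogen. O9 has N1 as its one neighbour, and C5 has three hydrogens and N1. C5 and O9 are thus both attached to N1, and the group that changes its place stands one atom away from the oxygen that receives it. At the saddle point, the reacting atoms N1, C5 and O9 form a ring of three atoms. The product is new in its methoxy group, in which C5 is bonded to O9 and O9 has two neighbours and no charge. N1 now has three substituents and no charge.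

Geometries from B3LYP-D3(BJ)/def2-SVP; on them electronic energies in the gas phase, barriers from the minimum at the reactant end of the path. 66.7 kcal/mol at B3LYP-D3(BJ)/def2-SVP, 64.3 kcal/mol at ωB97M-V/def2-TZVP: this step's barrier moves by -2.4 kcal/mol between the two. Of its class 145 steps are computed alike: for them that move has a median of +0.6 kcal/mol, and eight of ten lie between -2.4 kcal/mol and +2.8 kcal/mol: this step lies at the lower edge of that span. A median move of +0.6 kcal/mol is less than the scatter around it: the allowance counts for more than the median; take the barrier at B3LYP-D3(BJ)/def2-SVP of a next step computed alike and add the median of its class; the barrier at ωB97M-V/def2-TZVP should lie within 3.0 kcal/mol of that: eight of ten or more of the counted steps lay inside. Left as it stands, this step's 66.7 kcal/mol at B3LYP-D3(BJ)/def2-SVP lies 2.4 kcal/mol from its barrier at ωB97M-V/def2-TZVP; adding the median gives 67.3 kcal/mol and leaves 3.0 kcal/mol: within the allowance; here the barrier at B3LYP-D3(BJ)/def2-SVP taken as it is lies nearer than the sum. The 145 steps counted include this step.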